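Notes to self on `[H]/[C-:2]=[NH+:8]/[CH2:5]C(C)(C)N>>[H]/[N:8]=[CH:2]/[CH2:5]C(C)(C)N`. What sits where, as drawn: in the reactant `[H]/[C-:2]=[NH+:8]/[CH2:5]C(C)(C)N`, C2 carries one hydrogen and a formal negative charge and is doubly bonded to N8. N8 carries one hydrogen, a formal positive charge and the methylene carbon C5. On the other side of C5 hangs a quaternary carbon with two methyl groups and an amino group. In the product `[H]/[N:8]=[CH:2]/[CH2:5]C(C)(C)N` the formal charges are gone, N8 keeps only its hydrogen and its double bond to C2, and the methylene C5 is attached to C2.

Only two bonds differ between the two drawings: C5-C2 forms and C5-N8 breaks. C2 and N8 are bonded to each other on both sides, so the reacting atoms make a ring of three atoms at the saddle point, with the alkyl group shared between two neighbours.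

What would one expect from the drawings alone? The forecaster pictured the migrating carbon bridging the carbon-nitrogen unit, bound weakly to both of its atoms. The forecaster reasoned that nitrogen donation stabilises the reactant and that the shift should disrupt this. It reasoned that a saturated carbon migrating with its electron pair would have no low-lying orbital to ease the bridging, so the barrier should be costly. On geometry, the forecaster expected the breaking bond to be stretched appreciably and the forming bond to be still long. The forecaster argued that a stretch of that kind should cost the old bond much of its order, while the new bond would have hardly begun, so the breaking bond was expected to be further along.

Now the saddle point itself. The calculation gives 1.84 Å for C5-C2 and 1.82 Å for C5-N8 at the transition state. On the forming bond: the forecast of 2.05 Å for C5-C2 came out 0.21 Å too long. On the breaking bond: the forecast of 1.80 Å for C5-N8 came out 0.02 Å too short, which counts as a hit.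

How far has each bond come there? A convention to fix before reading anything: by bond order is meant the Wiberg bond order in the IAO basis, by charge the IAO charge, at B3LYP-D3(BJ)/def2-SVP on the data set's geometries. The calculation gives a bond order of 0.52 for C5-C2 at the transition state and a bond order of 0.51 for C5-N8. As shares of the change: C5-C2 has made 50% of its change in bond order, and C5-N8 has made 49% of its change in bond order. On the two changing bonds: the blind forecast that C5-N8 would be further along than C5-C2 at the transition state stays open: the calculation does not settle it. The calculation also gives a synchronicity of 0.98 at the transition state. On where the saddle point stands between the two sides: this is a central transition state.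

Where does the charge sit in the three-atom ring? The calculation puts a charge of -0.22 e on C2 at the transition state, a charge of -0.14 e on C5 and a charge of -0.32 e on N8.

Only now the energies, with the convention stated once: unless something else is named, an energy here is an electronic energy at B3LYP-D3/TZVP in the gas phase, and a barrier is counted from the reactant as the data set optimised it on its own. Bond orders and charges are ours, at B3LYP-D3(BJ)/def2-SVP on the geometries of the RGD1 data set; the energies are that set's own, at B3LYP-D3/TZVP; the set assigned the saddle point to this reaction with a trained classifier, and it reports no path followed from it at a DFT level. How high is the climb? The calculation gives a barrier of 63.9 kcal/mol in electronic energy at B3LYP-D3/TZVP in the gas phase (above the reactant as the data set optimised it on its own). On the barrier: the blind forecast of 35.0 kcal/mol for the barrier in electronic energy at B3LYP-D3/TZVP in the gas phase (above the reactant as the data set optimised it on its own) came out 28.9 kcal/mol too low. How do the two sides compare? The calculation gives a reaction energy of -40.5 kcal/mol in electronic energy at B3LYP-D3/TZVP in the gas phase (between the molecules of the two sides, each as the data set optimised it on its own). For the way back, the calculation gives a reverse barrier in electronic energy at B3LYP-D3/TZVP in the gas phase (above the product as the data set optimised it on its own) that comes to 104.3 kcal/mol.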